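Which bonds have to be made and broken, and between which labelled atoms, in `COC(=O)[C:5]1=[CH:7][C@H:8]2C[C@@H](c3ccoc3)[C@@H:4]1[O:6][C:1]2=O>>COC(=O)[C:5]1=[CH:4][C@H](c2ccoc2)C[CH:8]=[CH:7]1.O=[C:1]=[O:6]`?

The step drawn here, read from left to right, is a retro-Diels-Alder loss of carbon dioxide from the bicyclic adduct of a 2-pyrone and an alkene.

Two bonds break, C8-C1 and C4-O6, and no pair of atoms that stands apart in the reactant is joined in the products.

What is the reactant? It is a bicyclic lactone. A six-membered carbon ring with one double bond is spanned by a two-atom bridge of one oxygen and one carbonyl carbon. O6 links C4 to C1, and C1, which also carries a carbonyl oxygen, links to C8.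

What sits at the reacting atoms? C5 carries a methyl ester group and is double-bonded to C7, which bears one hydrogen and is joined to C8. C4 bears one hydrogen, and its neighbours are C5, O6 and a ring carbon that holds a furan ring. C8 also bears one hydrogen, and its remaining ring neighbour is a methylene group.

What becomes of the bonds that stay? C8-C7 rises to a double bond, C5-C4 rises to a double bond, and C7-C5 drops to a single bond. O6-C1 rises to a double bond, and C1 with its two oxygens makes up the carbon dioxide.

Where does the ester group stand in the other product? It stands on C5, an inner carbon of the diene C4, C5, C7, C8.

The structures are the gas-phase ones throughout, and a solvent model is laid on them in single-point calculations; a barrier is counted from the reactant at its lowest located minimum; the level is B3LYP-D3(BJ)/def2-SVP throughout, and the kind of energy is electronic. For this step a barrier of 32.2 kcal/mol in a conductor-like polarizable continuum model of acetonitrile stands beside one of 32.5 kcal/mol in the SMD (solvation model based on density) continuum model of acetonitrile; the shift with the change of model is +0.3 kcal/mol. Looking at all 400 counted steps of this class, the median of the shifts is +0.3 kcal/mol, and +0.1 kcal/mol to +0.4 kcal/mol is the span of eight in ten; this step, itself counted, lies within that span. If a further step of this class is in question, the barrier in the SMD model of acetonitrile is estimated as the one in the conductor-like model of acetonitrile plus 0.3 kcal/mol, the margin being 0.2 kcal/mol, the farthest that the span runs from its median; the margin is as wide as the shift scatters in the class and says nothing of a model's accuracy; the margin of this class is larger than half of its median shift (0.2 kcal/mol against 0.3 kcal/mol): in eight of ten counted steps the barrier shifts the same way, by +0.1 kcal/mol at one end and +0.4 kcal/mol at the other. Put to this step, the rule gives 32.2 kcal/mol plus 0.3 kcal/mol, or 32.5 kcal/mol: to the tenth the barrier computed in the SMD model of acetonitrile; without the 0.3 kcal/mol of the rule the gap is 0.3 kcal/mol.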